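`CC(C)C[S@@:8](=O)[O:2][CH2:7][CH:4]=[CH2:6]`

At the transition state the reacting atoms form a ring of five, S8, O2, C7, C4 and C6, and the step as drawn runs `CC(C)C[S@@:8](=O)[O:2][CH2:7][CH:4]=[CH2:6]>>CC(C)C[S@:8](=O)([CH2:6][CH:4]=[CH2:7])=[O:2]`. The step drawn here, read from left to right, is a [2,3] rearrangement of an allyl sulfinate to an allyl sulfone.

On the left, S8 carries the isobutyl group, an unlabelled oxygen and O2. O2 bridges S8 and C7, a methylene carbon. C7 is joined to C4, and C4 is double-bonded to the end carbon C6. On the right, S8 carries the isobutyl group, the unlabelled oxygen, O2 and C6, and the double bond of the allyl group lies between C4 and C7. The chain of C7, C4 and C6 stays in one piece, and O2 goes from a bridging atom to a terminal atom on S8.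

Read from the drawing, C6-S8 forms and C7-O2 breaks. In the same drawing, C4-C7 rises to a double bond, C6-C4 drops to a single bond and O2-S8 rises to a double bond.

Now the path itself. The level is B3LYP-D3(BJ)/def2-SVP in the gas phase and the energies are given in electronic energy, unless something else is named; a barrier is counted from the minimum at the reactant end of the path. By bond order is meant the Wiberg bond order in the IAO basis. The atoms to watch are C6 and S8, then C7 and O2. At 2% of the stretch of the path in which the bonds change the electronic energy at B3LYP-D3(BJ)/def2-SVP in the gas phase is 18.1 kcal/mol above the minimum at the reactant end of the path, with C6-S8 at 2.70 Å (bond order 0.04), C7-O2 at 1.53 Å (0.87).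

Where does the transition state lie? The transition state lies at 36% of the stretch of the path in which the bonds change.

How high is that saddle point? The climb comes out as a 33.9 kcal/mol barrier in electronic energy above the minimum at the reactant end of the path at B3LYP-D3(BJ)/def2-SVP in the gas phase. Beside it stands a 35.4 kcal/mol barrier in electronic energy above the minimum at the reactant end of the path at ωB97M-V/def2-TZVP//B3LYP-D3(BJ)/def2-SVP in the gas phase.

How far have the bond changes come at the transition state? Judged by how far the bond changes have come at the transition state, 46% on average (under 40% early, over 60% late), the transition state is central; the per cent of the stretch says where it lies on the way, which is another measure.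

Of C6-S8 and C7-O2, which has come further there? At the transition state, C6-S8 is less advanced than C7-O2.

Do C7-O2 and C6-S8 change together, or one after the other? Along the path C7-O2 changes before C6-S8. C7-O2 is half changed at 29% of the stretch of the path in which the bonds change, and C6-S8 is half changed at 55% of that stretch. The path runs in one stage.

Then the atoms C6, S8, C7 and O2 once more, at a point beyond the saddle. At 98% of the stretch of the path in which the bonds change the electronic energy at B3LYP-D3(BJ)/def2-SVP in the gas phase is 13.8 kcal/mol above the minimum at the reactant end of the path, with C6-S8 at 1.96 Å (bond order 0.68), C7-O2 at 2.67 Å (0.03).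

At 98% of that stretch the path is not yet at its end: the energy there lies 10.8 kcal/mol above the minimum at the product end of the path. The calculation gives a 3.0 kcal/mol reaction energy in electronic energy between the minima at the two ends of the path at B3LYP-D3(BJ)/def2-SVP in the gas phase. A basis as small as def2-SVP describes oxidised sulfur poorly. On the same geometries the more reliable ωB97M-V/def2-TZVP gives this step a reaction energy of -10.2 kcal/mol. In electronic energy the step is therefore downhill, not uphill.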